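The forecaster thought first of a shift of a carbon group across the carbonyl bond, with the oxygen closing a small ring. Let us put the drawing on the board so that we all see the same atoms: `C=[C:2](O)[C:3](=C)[C:9](N)=[O:1]>>C=[C:2](O)[C:9]1(N)[O:1][C:3]1=C`.

What can we read off it ourselves? In the reactant, C3 carries a methylene group and is bonded both to C2 and to C9. C2 carries a hydroxy group and a methylene group of its own. C9 carries the amino group and is double-bonded to O1. In the product, C9, O1 and C3 make a ring of three atoms, and C2 is attached to C9. So C9-C2 forms, C3-O1 forms, and C2-C3 breaks. The four reacting atoms, C2, C3, C9 and O1, make a ring of four atoms at the saddle point. Nothing comes in from outside, and the product side is one molecule.

Now the reasoning of somebody who has only this drawing. The forecaster reasoned that the amino group stabilises the amide and would have to be decoupled as the amide carbon becomes tetrahedral, which should raise the cost. It reasoned that the migrating bond belongs to a conjugated system and that this conjugation would be lost at the transition state. The forecaster judged the product, a small ring with an exocyclic methylene group, to be much less stable than the reactant. From that it expected a high barrier, and it expected a late transition state with the new bonds largely made and the old carbon-carbon bond largely gone. On the two new bonds, the forecaster thought that oxygen closing onto the ring carbon would be the easier motion. It therefore expected the forming carbon-oxygen bond to be fairly short and the forming carbon-carbon bond to be somewhat longer.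

We turn to the saddle point itself, geometry before anything else. The calculation gives lengths of 1.66 Å for C9-C2 and 2.23 Å for C3-O1 and 2.15 Å for C2-C3 at the transition state. To ask how much bonding sits behind those distances we need a convention: charges are IAO charges and bond orders are Wiberg bond orders in the IAO basis, at B3LYP-D3(BJ)/def2-SVP on the data set's geometries. With that, the calculation gives C9-C2 with a bond order of 0.67 at the transition state, C3-O1 with a bond order of 0.31 and C2-C3 with a bond order of 0.24. The carbonyl bond is our fourth line on the board, and there we find C9-O1 with a bond order of 1.23. As shares of each bond's change: C9-C2 has made 69% of its change in bond order, C3-O1 has made 26% of its change in bond order, and C2-C3 has made 77% of its change in bond order. Comparing the two new bonds, C9-C2 is further along than C3-O1 at the transition state. Over all three, on average the three forming and breaking bonds stand at 58% of their change in bond order at the transition state, and the calculation gives a synchronicity of 0.73 at the transition state.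

Next we ask how high this picture stands, and for that we fix the bookkeeping: barriers are counted from the reactant as the data set optimised it on its own; unless something else is named they are given in electronic energy, in the gas phase, at B3LYP-D3/TZVP. The energies are the RGD1 data set's own, at B3LYP-D3/TZVP; the set assigned the saddle point to this reaction with a trained classifier and reports no path followed from it at a DFT level; bond orders and charges are ours, at B3LYP-D3(BJ)/def2-SVP on the data set's geometries. For the forward step the calculation gives a barrier of 113.7 kcal/mol in electronic energy at B3LYP-D3/TZVP in the gas phase (above the reactant as the data set optimised it on its own). Between the two sides it gives a 46.1 kcal/mol reaction energy in electronic energy at B3LYP-D3/TZVP in the gas phase (between the molecules of the two sides, each as the data set optimised it on its own). For the way back we have a reverse barrier in electronic energy at B3LYP-D3/TZVP in the gas phase (above the product as the data set optimised it on its own) that comes to 67.6 kcal/mol.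

That leaves the four items to tick off on the board, one by one. On the height: the blind forecast of 52.0 kcal/mol for the barrier in electronic energy at B3LYP-D3/TZVP in the gas phase (above the reactant as the data set optimised it on its own) came out 61.7 kcal/mol too low. On the new carbon-carbon bond: the blind forecast of 2.05 Å for C9-C2 at the transition state came out 0.39 Å too long. On the new carbon-oxygen bond: the forecast of 1.95 Å for C3-O1 came out 0.28 Å too short. On where the saddle point lies between the two sides: the blind forecast that the transition state would be late does not hold: the saddle point is central.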